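Question: how high is the barrier of the step `COC(=O)Oc1ccccc1-[c:4]1[n:9][n:8][n:1](C)[n:6]1>>COC(=O)Oc1ccccc1[C:4]#[N+:6][N-:1]C.[N:9]#[N:8]`, and what does that figure count?

The reactant holds a five-membered ring of one carbon and four nitrogens. C4 carries the benzene ring, and the neighbouring carbon of that benzene ring carries the methyl carbonate group. N1 carries the methyl group and stands between N8 and N6. N9 links C4 to N8. As drawn, from left to right, this step is a loss of dinitrogen from a 2,5-disubstituted tetrazole to a nitrile imine. Two ring bonds break, C4-N9 and N1-N8. N8 and N9 leave as dinitrogen, and the product side draws C4-N6 and N8-N9 as triple bonds.

The forecaster reasoned that the tetrazole ring was well stabilized. It reasoned that this stabilization would have to be surrendered before dinitrogen began to form. The forecaster expected the benzene ring on C4 to ease both the transition state and the product by conjugation. The forecaster concluded that the step should be thermally demanding. It judged that the triple bond of dinitrogen would only partly repay the lost stabilization and the new high-energy dipole. The step was therefore expected to be uphill in electronic energy, with a barrier above the products.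

Barriers are counted from the reactant at its lowest located minimum; unless something else is named they are given in electronic energy, in the gas phase, at ωB97M-V/def2-TZVP//B3LYP-D3(BJ)/def2-SVP. The climb on that count is a barrier in electronic energy above the reactant at its lowest located minimum at ωB97M-V/def2-TZVP//B3LYP-D3(BJ)/def2-SVP in the gas phase that comes to 52.2 kcal/mol. The blind forecast of 42.0 kcal/mol for the barrier in electronic energy above the reactant at its lowest located minimum at ωB97M-V/def2-TZVP//B3LYP-D3(BJ)/def2-SVP in the gas phase lies 10.2 kcal/mol under the calculated value.

The kind of energy comes next. Zero-point energy gives a barrier in electronic energy with zero-point energy above the reactant at its lowest located minimum at ωB97M-V/def2-TZVP//B3LYP-D3(BJ)/def2-SVP in the gas phase that comes to 48.4 kcal/mol. Enthalpy brings a barrier in enthalpy above the reactant at its lowest located minimum at ωB97M-V/def2-TZVP//B3LYP-D3(BJ)/def2-SVP in the gas phase that comes to 49.0 kcal/mol. Free energy then yields a barrier in free energy (harmonic, 1 atm) above the reactant at its lowest located minimum at ωB97M-V/def2-TZVP//B3LYP-D3(BJ)/def2-SVP in the gas phase that comes to 47.8 kcal/mol. The treatment of low modes gives a barrier in free energy (low modes after Grimme, 1 atm) above the reactant at its lowest located minimum at ωB97M-V/def2-TZVP//B3LYP-D3(BJ)/def2-SVP in the gas phase that comes to 47.9 kcal/mol.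

The standard state of a free energy names the reference concentration of each dissolved species, the pressure or molarity at which its free energy is quoted. The molar reference gives a barrier in free energy (harmonic, 1 M) above the reactant at its lowest located minimum at ωB97M-V/def2-TZVP//B3LYP-D3(BJ)/def2-SVP in the gas phase that comes to 47.8 kcal/mol. With the low modes treated as before, the calculation arrives at a barrier in free energy (low modes after Grimme, 1 M) above the reactant at its lowest located minimum at ωB97M-V/def2-TZVP//B3LYP-D3(BJ)/def2-SVP in the gas phase that comes to 47.9 kcal/mol.

The remaining question is where the count starts. The minimum at the reactant end of the path is a starting point of its own. That zero gives a barrier in electronic energy above the minimum at the reactant end of the path at ωB97M-V/def2-TZVP//B3LYP-D3(BJ)/def2-SVP in the gas phase that comes to 50.8 kcal/mol.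

Where the step leads is the last point. The path ends at a reaction energy of 24.0 kcal/mol in electronic energy between the minima at the two ends of the path at ωB97M-V/def2-TZVP//B3LYP-D3(BJ)/def2-SVP in the gas phase. The same two minima show a reaction energy of 21.3 kcal/mol in electronic energy between the minima at the two ends of the path at B3LYP-D3(BJ)/def2-SVP in the gas phase. Full separation gives a reaction energy of 27.0 kcal/mol in electronic energy between the separate, relaxed molecules of the two sides at ωB97M-V/def2-TZVP//B3LYP-D3(BJ)/def2-SVP in the gas phase. The blind forecast of 19.0 kcal/mol for the reaction energy in electronic energy between the separate, relaxed molecules of the two sides at ωB97M-V/def2-TZVP//B3LYP-D3(BJ)/def2-SVP in the gas phase lies 8.0 kcal/mol under the calculated value.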